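The bonds that have to be made and broken, named by their atom labels, can be read from the reaction as drawn: `Cl[C:2]1=[C:10](C2CC2)[O:3][C:6](=[O:9])[C:8]1=[O:7]>>[O+:9]#[C-:6].Cl[C:2]([C:10](C1CC1)=[O:3])=[C:8]=[O:7]`. As drawn, from left to right, this step is a loss of carbon monoxide from a furan-2,3-dione to an alpha-oxoketene. The reactant contains a five-membered ring of C2, C10, O3, C6 and C8, in which O3 is the one ring oxygen and the other four atoms are carbon. C2 bears the chlorine atom and is joined to C10 by the ring's one carbon-carbon double bond. C10 bears the cyclopropyl group and is bonded to O3. C6 is bonded to O3 and to C8 and carries O9 as a carbonyl oxygen, and O3, C6 and O9 make up an ester group within the ring. C8 is bonded to C6 and to C2 and carries O7 as a carbonyl oxygen, so the two carbonyl carbons are neighbours. No ring atom bears a hydrogen atom. Two bonds have to break, O3-C6 and C6-C8, and both are bonds to C6, so C6 and its oxygen O9 leave the ring. No bond forms between atoms that are unbonded in the reactant: each remaining change is a change of order in a bond already present. C6-O9 rises to the triple bond of carbon monoxide, drawn with a formal negative charge on C6 and a formal positive charge on O9. In the other product the five-membered ring is gone: O3-C10 rises to a double bond, C2-C10 drops to a single bond, and C8-C2 rises to a double bond. C10 is now a ketone carbon bearing the cyclopropyl group, while C8 has two neighbours, C2 and O7, and a double bond to each. The chlorine atom remains on C2. Counted from the reactant at its lowest located minimum; in this class one molecule passes through the saddle point; all at B3LYP-D3(BJ)/def2-SVP, geometries and harmonic frequencies too, as an ideal gas at 298.15 K and 1 atm. Added here are the changes in zero-point energy and thermal enthalpy and the entropy term, which is minus the temperature times the change in entropy. In electronic energy 30.9 kcal/mol, in free energy 26.6 kcal/mol: this reaction's correction comes to -4.3 kcal/mol. By itself the entropy term is -2.3 kcal/mol: on one molecule's way to the saddle point, translation and nearly all rotation stay as they were. In the 313 reactions counted for this class the median correction is -4.0 kcal/mol, four in five from -4.5 kcal/mol to -3.2 kcal/mol; here it lies inside that range. What to try on a further reaction of the class: take off 4.0 kcal/mol, allow a margin of 0.8 kcal/mol; at least four cases in five stayed inside that. What the median correction gives here, 26.9 kcal/mol, misses the computed 26.6 kcal/mol by 0.3 kcal/mol: inside the margin.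

How often such an estimate holds was counted on some computed cases of the class; for further cases it may hold less often.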